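`COC[C:8](=[CH2:4])[CH2:3][O:1][C:2](SC)=[S:9]>>COC[C:8]([CH2:4][S:9][C:2](SC)=[O:1])=[CH2:3]`

`CS[C:2]([O:1][CH2:3][C:8](c1ccc([N+](=O)[O-])cc1)=[CH2:4])=[S:9]>>CS[C:2](=[O:1])[S:9][CH2:4][C:8](c1ccc([N+](=O)[O-])cc1)=[CH2:3]`

The pair shown is made of two reactions of a single class: from left to right as drawn, a [3,3] rearrangement of an O-allylic thiono compound to the S-allylic thiolo compound, drawn as one step each time.

Both reactions share six labelled atoms, O1, C2, S9, C3, C8 and C4, and in both C2 carries a methylsulfanyl group. On the left-hand side of the methoxymethyl member and of the 4-nitrophenyl member stands the thiono compound: C2 is double-bonded to S9 and singly bonded to O1, O1 is attached to C3, C3 to C8, and C8 has a double bond to the end carbon C4. On the right-hand side stands the thiolo compound. S9-C4 forms, and O1-C3 breaks. C2-O1 rises to a double bond and S9-C2 drops to a single bond, so C2 is now a carbonyl carbon. C3-C8 rises to a double bond and C8-C4 drops to a single bond, so C3 is now the end carbon of the alkene.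

One group is changed from one member to the other, and it is the group on C8. The methoxymethyl member has a methoxymethyl group there, joined through its methylene carbon. The 4-nitrophenyl member has a 4-nitrophenyl group there, joined through a ring carbon, with the nitro group para to that carbon. On both sides of each reaction the group sits directly on C8, an atom whose bonds to C3 and C4 change, and next to C3 and C4, the two atoms that carry the bonds to O1 and S9.

Only the kind of energy changes; level and medium stay B3LYP-D3(BJ)/def2-SVP and the gas phase; lower means more negative or less positive, and a lower member is named only where the two differ by more than 1.0 kcal/mol; either member's reaction energy is a difference between the reactant and the product, each at its lowest located minimum: right-hand side less left-hand side; structures are not part of the comparison: reactants and products are those of B3LYP-D3(BJ)/def2-SVP, and so are the harmonic frequencies; each free energy is that of ideal gases at 1 atm and 298.15 K.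

The methoxymethyl member's reaction energy in electronic energy amounts to -12.9 kcal/mol, the 4-nitrophenyl member's to -13.2 kcal/mol; neither is named as the lower, since 0.3 kcal/mol is too close to call.

In free energy the methoxymethyl member shows a reaction energy of -16.0 kcal/mol, the 4-nitrophenyl member one of -13.0 kcal/mol; the difference comes to 3.0 kcal/mol, and the lower value belongs to the methoxymethyl member.

Run the 4-nitrophenyl member's reaction forwards and the methoxymethyl member's backwards, on paper: the energy of that exchange is the 4-nitrophenyl member's reaction energy less the methoxymethyl member's.

As the kind of energy changes, the methoxymethyl member's reaction energy shifts by -3.1 kcal/mol, the 4-nitrophenyl member's by +0.2 kcal/mol: the difference goes from -0.3 kcal/mol to +3.0 kcal/mol, a change of 3.3 kcal/mol.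

In this class, where 143 pairs of 121 reactions are counted, this change of the kind of energy shifts a reaction energy by 0.8 kcal/mol and the difference within a pair by 0.5 kcal/mol, median sizes; in eight pairs out of ten the difference changes by at most 1.2 kcal/mol; of 64 pairs with a lower member in electronic energy, that member is still the lower in free energy in 47, the other one in 1, and the call is too close in 16; this pair was itself counted.

If a further pair from the class is to be judged, the difference in electronic energy is kept as the estimate in free energy, with 1.2 kcal/mol either way covering eight cases out of ten; the ranking is kept in 47 of 64 ranked pairs; for a single reaction energy the median shift is 0.8 kcal/mol, above the difference's 0.5 kcal/mol yet under two times that; whether the harmonic treatment is right in itself, these counts do not say.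

For this pair the rule is off by 3.3 kcal/mol, a miss outside the 1.2 kcal/mol that covers eight pairs in ten; in electronic energy no lower member can be named, while in free energy the methoxymethyl member lies lower.

How often such an estimate holds was counted on some computed cases of the class; for further cases it may hold less often.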